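Start with what hangs on the atoms that react, in the step as drawn: `C[C:5](C#N)=[N+:2]=[N-:3].C/[N:4]=[CH:8]/CC(F)(F)F>>C[C@@:5]1(C#N)[N:2]=[N:3][N:4](C)[C@H:8]1CC(F)(F)F`. As drawn, from left to right, this step is a 1,3-dipolar cycloaddition of a diazo compound to an imine.

In the diazo compound `C[C:5](C#N)=[N+:2]=[N-:3]`, C5 carries a methyl group and a cyano group and is joined to N2, with N3 at the end of the chain. N2 has the formal plus charge and N3 the formal minus charge. The imine `C/[N:4]=[CH:8]/CC(F)(F)F` has a methyl group on N4, while C8 carries one hydrogen and a methylene group that leads on to a trifluoromethyl group. The product `C[N:4]1[N:3]=[N:2][C@@:5](C)(C#N)[C@@H:8]1CC(F)(F)F` is a single neutral molecule with a ring of five atoms, three of them nitrogens in an unbroken row. Two bonds form: C5-C8 joins the two carbons, and N3-N4 links the end nitrogen of the diazo group to the imine nitrogen. The drawing shows no bond breaking outright. C5-N2 drops to a single bond, and C8-N4 drops to a single bond. In the product, C5 bears no hydrogen, its four neighbours being the methyl carbon, the cyano carbon, N2 and C8. Both C5 and C8 are drawn with a defined configuration.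

The comparison is of electronic energies in the gas phase; each reaction energy is taken between the separate, relaxed molecules of the two sides; both levels are run on one set of geometries, from B3LYP-D3(BJ)/def2-SVP. This step's reaction energy reads -21.5 kcal/mol at M06-2X/def2-TZVP and -25.6 kcal/mol at ωB97M-V/def2-TZVP: a shift of -4.1 kcal/mol. For this class (68 counted steps), the median shift is -3.7 kcal/mol, with eight of ten between -4.2 kcal/mol and -2.9 kcal/mol; this step, one of those counted, lies inside that span. For a further step in this class, the estimate of the reaction energy at ωB97M-V/def2-TZVP is the value at M06-2X/def2-TZVP less 3.7 kcal/mol, give or take 0.8 kcal/mol (how far the span above reaches from its median); that margin is on the change of level alone. On this step: -21.5 kcal/mol less 3.7 kcal/mol gives -25.2 kcal/mol; at ωB97M-V/def2-TZVP the calculation gives -25.6 kcal/mol, 0.4 kcal/mol away, inside the margin.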